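`COC[N:5]=[N+:6]=[N-:8].c1coc([C:2]#[CH:7])n1>>COC[n:5]1[n:6][n:8][c:2](-c2ncco2)[cH:7]1`

`COC[N:5]=[N+:6]=[N-:8].Fc1ccccc1[C:2]#[CH:7]>>COC[n:5]1[n:6][n:8][c:2](-c2ccccc2F)[cH:7]1`

Read from left to right, both reactions drawn here are of one class: each is a 1,3-dipolar cycloaddition of an azide to an alkyne.

What stays the same in both reactions is the azide, methoxymethyl azide: a methoxy group on a methylene carbon, and on that carbon the three-nitrogen chain N5, N6, N8, with N5 as the nitrogen attached to the methylene. The alkyne is terminal in both cases, with C7 carrying the hydrogen and C2 carrying the ring group. In the oxazol-2-yl member and the 2-fluorophenyl member alike, two bonds form: N5-C7 and N8-C2. The two ends of the azide chain close onto the two alkyne carbons. No bond breaks outright: N6 stays between N5 and N8, and C7 stays joined to C2, now as a bond of the new ring. The product ring counts five atoms: N5, N6, N8, C2 and C7.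

The one change is the group on C2. That atom gains a bond, so the group stands directly on a reacting carbon. In the oxazol-2-yl member it is an oxazole ring of five atoms, with one oxygen and one nitrogen, joined through the carbon between those two. In the 2-fluorophenyl member it is a benzene ring, with the fluorine on the ring carbon next to the point of attachment. Each product is a triazole, with methoxymethyl on N5, hydrogen on C7 and the member's own group on C2.

Both members' barriers are counted from the separated molecules; at 1.0 kcal/mol or less a gap counts as too close to call; the barriers are told in electronic energy, all of them at B3LYP-D3(BJ)/def2-SVP; both media are asked on one set of geometries, optimised in the gas phase.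

In the gas phase one finds a barrier of 13.2 kcal/mol for the oxazol-2-yl member and of 13.8 kcal/mol for the 2-fluorophenyl member; the gap, 0.6 kcal/mol, is too close to call.

The barriers in a conductor-like polarizable continuum model of toluene are 13.6 kcal/mol for the oxazol-2-yl member and 14.7 kcal/mol for the 2-fluorophenyl member; the oxazol-2-yl member's is the lower by 1.1 kcal/mol.

The barriers move by +0.4 kcal/mol for the oxazol-2-yl member and by +0.9 kcal/mol for the 2-fluorophenyl member between the gas phase and the conductor-like model of toluene: the gap (the 2-fluorophenyl member's barrier less the oxazol-2-yl member's) goes from +0.6 kcal/mol to +1.1 kcal/mol and so moves by 0.5 kcal/mol.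

Across 420 counted pairs of 327 reactions in this class, barriers move by 1.2 kcal/mol in the median, gaps by 0.2 kcal/mol, each taken without its sign; in eight of ten pairs the gap moves by 0.5 kcal/mol at most; of the 226 pairs whose gap is called in the gas phase, the order is kept in the conductor-like model of toluene by 201, turned round by none and too close to call for 25; this pair is one of those counted.

With a further pair of the class in view, the gap in the gas phase carries over to the conductor-like model of toluene as it is, within 0.5 kcal/mol in eight cases of ten; a barrier by itself moves by 1.2 kcal/mol in the median, at least twice as far as a gap (0.2 kcal/mol); these numbers leave aside how near the continuum model comes to the truth.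

Worked on this pair: a move of 0.5 kcal/mol, within the 0.5 kcal/mol that eight of ten keep; the order of the two is too close to call in the gas phase and called in the conductor-like model of toluene, with the oxazol-2-yl member the lower.

How often such an estimate holds was counted on some computed cases of the class; for further cases it may hold less often.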